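`C[C:6]1=[C:7](C=O)[C@:2]2(F)[C:11](=O)[O:10][C@H:3]1[CH:1]=[CH:5]2`

Fluorine sits on C2 and hydrogen on C3, the two bridgeheads of the reactant in `C[C:6]1=[C:7](C=O)[C@:2]2(F)[C:11](=O)[O:10][C@H:3]1[CH:1]=[CH:5]2>>O=[C:11]=[O:10].C[c:6]1[cH:3][cH:1][cH:5][c:2](F)[c:7]1C=O`. Next to C2 stands C7 with the formyl group; next to C3 stands C6 with the methyl group. The step drawn here, read from left to right, is a retro-Diels-Alder loss of carbon dioxide from the bicyclic adduct of a 2-pyrone and an alkyne.

What is the reactant? The molecule `C[C:6]1=[C:7](C=O)[C@@:2]2(F)[CH:5]=[CH:1][C@@H:3]1[O:10][C:11]2=O` has three bridges between C2 and C3: C7 and C6 joined by a double bond, C5 and C1 joined by a double bond, and the ester bridge of C11 and O10, with C11 bound to C2 and O10 bound to C3.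

What stands on the product side? Carbon dioxide, `O=[C:11]=[O:10]`, holds C11, O10 and the carbonyl oxygen of C11. The other product, `C[c:6]1[cH:3][cH:1][cH:5][c:2](F)[c:7]1C=O`, is a benzaldehyde, its ring made of C2, C7, C6, C3, C1 and C5.

Which bonds are gone, and which are new? C2-C11 breaks and C3-O10 breaks. No new bond joins a pair of atoms that were apart. O10-C11 rises to a double bond. C2-C5, C2-C7, C1-C3 and C3-C6, drawn single in the reactant, gain double-bond character in the benzene ring. C5-C1 and C7-C6 are the double bonds of the reactant and belong to that ring in the product.

Electronic energies in the gas phase are used throughout; a reaction energy is the difference between the separate, relaxed molecules of the two sides; only the level of the energy changes: the geometries are those of B3LYP-D3(BJ)/def2-SVP. From B3LYP-D3(BJ)/def2-SVP to ωB97M-V/def2-TZVP this step's reaction energy goes from -49.9 kcal/mol to -46.3 kcal/mol: the reaction energy shifts by +3.6 kcal/mol. In this class, with 367 steps counted, the shift has its median at +3.6 kcal/mol; +3.0 kcal/mol to +4.4 kcal/mol holds eight of ten; this step, one of those counted, lies inside that span. With a further step of this class in hand, its reaction energy at B3LYP-D3(BJ)/def2-SVP plus 3.6 kcal/mol stands for the one at ωB97M-V/def2-TZVP; the margin is 0.8 kcal/mol, as far as that span reaches from the median; the margin tells how well the one level can stand in for the other in this class, not how accurate either is. Worked on this step, -49.9 kcal/mol plus 3.6 kcal/mol makes -46.3 kcal/mol: the value at ωB97M-V/def2-TZVP, to the tenth.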